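How high is the barrier of the step `[CH3:5][OH:1].COC(C[CH:7]=[O:8])OC>>[CH2:5]=[O:1].COC(C[CH2:7][OH:8])OC`, and what does that word mean for it?

On the left, C5 is the methyl carbon of methanol: it carries H5 and is bonded to O1, which carries H1. C7 is the aldehyde carbon of the other molecule, double-bonded to O8. It bears one hydrogen and a methylene group, and the carbon beyond that methylene carries two methoxy groups. Two bonds form, H5-C7 and H1-O8, and two break, H5-C5 and O1-H1. C5-O1 rises to a double bond, and C7-O8 drops to a single bond.

As drawn, from left to right, this step is an uncatalysed transfer of two hydrogens from an alcohol to a carbonyl group.

The forecaster pictured one concerted cyclic transition state. It thought H5 would move as a hydride-like unit and H1 would move as a proton. It reasoned that no metal or base would be there to polarise the partners. The forecaster judged that the protonated alcohol would be a poor hydride donor. The aldehyde should likewise be a weak acceptor. The forecaster concluded that the step would be very slow.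

For the reaction energy, the forecaster reasoned that oxidising methanol would cost more than reducing the aldehyde would recover. It thought that alkyl substitution would stabilise the aldehyde's carbonyl group relative to formaldehyde. The pull of the distant acetal should matter little. The forecaster expected the net transfer to be uphill.

Barriers are counted from the separated molecules; unless something else is named they are given in electronic energy, in the gas phase, at ωB97M-V/def2-TZVP//B3LYP-D3(BJ)/def2-SVP.

The calculation gives a barrier of 28.8 kcal/mol in electronic energy above the separated molecules at ωB97M-V/def2-TZVP//B3LYP-D3(BJ)/def2-SVP in the gas phase.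

The blind forecast of 40.0 kcal/mol for the barrier in electronic energy above the separated molecules at ωB97M-V/def2-TZVP//B3LYP-D3(BJ)/def2-SVP in the gas phase was 11.2 kcal/mol too high.

Zero-point energy is the next term, and the step shows a barrier of 27.1 kcal/mol in electronic energy with zero-point energy above the separated molecules at ωB97M-V/def2-TZVP//B3LYP-D3(BJ)/def2-SVP in the gas phase.

Going from electronic energy to enthalpy at B3LYP-D3(BJ)/def2-SVP in the gas phase lowers the barrier, counted from the separated molecules, by 3.1 kcal/mol.

The free energy of activation is the free energy of the saddle point minus that of the reactants, the quantity that fixes the rate constant.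

The harmonic treatment comes to a barrier of 39.5 kcal/mol in free energy (harmonic, 1 atm) above the separated molecules at ωB97M-V/def2-TZVP//B3LYP-D3(BJ)/def2-SVP in the gas phase.

Grimme's treatment of the low modes leaves a barrier of 39.8 kcal/mol in free energy (low modes after Grimme, 1 atm) above the separated molecules at ωB97M-V/def2-TZVP//B3LYP-D3(BJ)/def2-SVP in the gas phase.

A change of standard state brings a barrier of 37.6 kcal/mol in free energy (harmonic, 1 M) above the separated molecules at ωB97M-V/def2-TZVP//B3LYP-D3(BJ)/def2-SVP in the gas phase.

Its counterpart is a barrier of 37.9 kcal/mol in free energy (low modes after Grimme, 1 M) above the separated molecules at ωB97M-V/def2-TZVP//B3LYP-D3(BJ)/def2-SVP in the gas phase.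

Where does the step lead?

The path has a 5.8 kcal/mol reaction energy in electronic energy between the minima at the two ends of the path at ωB97M-V/def2-TZVP//B3LYP-D3(BJ)/def2-SVP in the gas phase.

It also carries a 6.2 kcal/mol reaction energy in electronic energy between the minima at the two ends of the path at B3LYP-D3(BJ)/def2-SVP in the gas phase.

The two sides show a 4.6 kcal/mol reaction energy in electronic energy between the separate, relaxed molecules of the two sides at ωB97M-V/def2-TZVP//B3LYP-D3(BJ)/def2-SVP in the gas phase.

The blind forecast of 6.0 kcal/mol for the reaction energy in electronic energy between the separate, relaxed molecules of the two sides at ωB97M-V/def2-TZVP//B3LYP-D3(BJ)/def2-SVP in the gas phase was 1.4 kcal/mol too high, which counts as a hit.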